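Start with what sits on the reacting atoms of this reaction: `[CH2:5]=[S+:3][O-:4].C/[CH:1]=[CH:2]\C(F)(F)F>>C[C@H:1]1[CH2:5][S:3][O:4][C@H:2]1C(F)(F)F`. The step drawn here, read from left to right, is a 1,3-dipolar cycloaddition of a sulfine (a thiocarbonyl oxide) to an alkene.

What do you find on the sulfine? A chain of three heavy atoms. C5 is a methylene end carrying two hydrogens, and it is double-bonded to S3, which carries the formal positive charge. S3 in turn holds O4, which carries the formal negative charge. Nothing else is attached to that chain.

And the alkene? Its double bond runs between C1 and C2, and each of those two carbons carries one hydrogen. C1 bears a methyl group, C2 bears a trifluoromethyl group, and as drawn the two groups stand on the same side of the double bond.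

Which end of the sulfine goes to which carbon? C5 meets C1, the carbon with the methyl group, and O4 meets C2, the carbon with the trifluoromethyl group. Two bonds form, C5-C1 and O4-C2. In the same step, C5-S3 drops to a single bond, and so does C1-C2.

What do you get? A five-membered ring of C1, C5, S3, O4 and C2, with no formal charge on sulfur or oxygen. C1 and C2 are now stereocentres, and C2 bears O4 beside its trifluoromethyl group.

At the saddle point the reacting atoms form a ring of five atoms, and this transition state is the endo one.

The geometries come from B3LYP-D3(BJ)/def2-SVP; the barriers, electronic energies in the gas phase, count from the separated molecules. This step's barrier reads 9.7 kcal/mol at B3LYP-D3(BJ)/def2-SVP and 19.0 kcal/mol at B3LYP-D3(BJ)/def2-TZVP, a move by +9.3 kcal/mol. The 423 steps of its class computed alike show +9.3 kcal/mol in the median for that change, eight of ten between +7.8 kcal/mol and +11.0 kcal/mol: this step lies inside that span. The barrier at B3LYP-D3(BJ)/def2-SVP with the class's median added came within 1.7 kcal/mol of the barrier at B3LYP-D3(BJ)/def2-TZVP in eight of ten or more of these steps: allow for as much on a next step of the class. For this step too the sum came within the allowance: 19.0 kcal/mol, 0.0 kcal/mol from its barrier at B3LYP-D3(BJ)/def2-TZVP.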